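Bonds to account for in `CC(=O)[C@H:9]1[CH:6]=[CH:8][CH2:2][S@:1](=O)[O:7]1>>CC(=O)/[CH:9]=[CH:6]\[CH:8]=[CH2:2].O=[S:1]=[O:7]`: C2-S1 and C9-O7 have to break, and no new pair of atoms gets joined by a new sigma bond. What gets made here is double bonds, out of bonds that are already there. On the left stands one molecule, the sultine; on the right stand two, the diene and sulfur dioxide. The step drawn here, read from left to right, is a retro-hetero-Diels-Alder loss of sulfur dioxide from a sultine to a diene.

Walk the ring of the sultine as drawn: S1, O7, C9, C6, C8, C2 and back to S1, six members. S1 holds the ring oxygen O7, the methylene carbon C2 and a second oxygen outside the ring, doubly bonded to sulfur. That outside oxygen takes no part in the bond changes and ends up as the other oxygen of sulfur dioxide. The ring has one carbon-carbon double bond, C8-C6.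

Now the account of the step. Cut C2-S1 and C9-O7 and the sulfur unit comes away with both of its oxygens. O7-S1 rises to a double bond, and that gives sulfur dioxide. The four carbons that stay behind are the chain C2, C8, C6, C9. C2-C8 rises to a double bond, C6-C9 rises to a double bond, and C8-C6 drops to a single bond. No hydrogen moves anywhere in this step.

What sits on the reacting atoms: C9 carries an acetyl group and one hydrogen, and it is also the carbon bonded to O7. C2 is a plain methylene with two hydrogens, and it ends as the terminal methylene of the diene. C6 and C8 carry one hydrogen each. The acetyl group is therefore the one substituent on the chain. C9 and S1 are both drawn as stereocentres in the sultine, and neither stays one in the products. In the diene the C6-C9 double bond is drawn cis, with the acetyl group and C8 on the same side.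

At the saddle point the reacting atoms C2, C8, C6, C9, O7 and S1 form a ring of six atoms, and the shape is endo and s-cis: the non-reacting carbonyl group on C9 has its oxygen on the same side of its bond to C9 as the forming double bond C6-C9.

At B3LYP-D3(BJ)/def2-SVP in the gas phase: electronic energies, counted from the minimum at the reactant end of the path; a bond's progress is the share made of its change in Wiberg bond order between the path's two ends. 22.1 kcal/mol up to the saddle point, +7.4 kcal/mol from end to end of the path. The saddle point in numbers: C2-S1 2.21 Å (bond order 0.45) and C9-O7 2.00 Å (bond order 0.37). On the mean the two breaking bonds have come 55% of their way at the saddle point; the 276 steps of its class computed alike show a median of 55%, eight of ten between 53% and 57%: this step lies inside that span. These steps split at their median reaction energy, +7.3 kcal/mol: the less uphill half has its saddle points at a median of 54%, the other half at 56%: in this class the bonds have come less far at the saddle points of the less uphill steps; this step is of the more uphill half. Beside two other classes computed alike, from the most downhill on, each with its median reaction energy and the median of how far the bonds have come at its saddle points: 163 steps of the kind a 1,3-dipolar cycloaddition of a nitrile imine to an alkyne: -107.9 kcal/mol, 15%; 235 steps of the kind a transfer of two hydrogens from an amine borane to a carbonyl group: -17.5 kcal/mol, 38%; this step's own class, 276 steps: +7.3 kcal/mol, 55%. In this step's class the bonds have come within 2 points of the class's median in eight of ten or more of the steps: so much to allow for on a next step of the class; less far the less uphill that next step is.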